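`COc1cccc([C@:3]2(C)[CH:4]=[CH:6][CH2:2]2)c1`

Start at C3 of `COc1cccc([C@:3]2(C)[CH:4]=[CH:6][CH2:2]2)c1`: this ring carbon holds a methyl group and an aryl ring. The aryl ring is a phenyl ring with a methoxy group meta to the point of attachment, so one aromatic carbon lies between the carbon joined to C3 and the carbon that bears the methoxy group. With its two ring bonds, to C4 and to C2, C3 has four carbon neighbours and no hydrogen, and it is a stereocentre as drawn. C2 is a methylene carbon with two hydrogens. C4 and C6 bear one hydrogen each and share the double bond of the ring. The ring has four members, in the order C3, C4, C6, C2. The reaction as drawn is `COc1cccc([C@:3]2(C)[CH:4]=[CH:6][CH2:2]2)c1>>COc1cccc(/[C:3](C)=[CH:4]\[CH:6]=[CH2:2])c1`. As drawn, from left to right, this step is an electrocyclic ring opening of a cyclobutene.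

The ring opens at its single bond between the substituted carbon and the methylene carbon: C3-C2 breaks. C3-C4 rises to a double bond. C6-C2 rises to a double bond. C4-C6 drops to a single bond. The methyl group, the aryl ring and its methoxy group take no part in these changes, and each stays attached as it was. The open chain is a diene, with two carbon-carbon double bonds outside the aryl ring where the reactant has one. C3 now bears the methyl group and the aryl ring on a double-bond carbon and has lost its stereocentre, and C2 is now a terminal methylene end. Across C3-C4 the drawn geometry places the aryl ring cis to C6.

Gas phase, electronic energies, barriers from the reactant at its lowest located minimum; the geometries come from B3LYP-D3(BJ)/def2-SVP. 37.0 kcal/mol at M06-2X/def2-TZVP, 37.6 kcal/mol at ωB97M-V/def2-TZVP: this step's barrier moves by +0.6 kcal/mol between the two. In its class, 208 steps computed alike, the same change comes to +0.3 kcal/mol in the median and to between 0.0 kcal/mol and +0.9 kcal/mol in eight of ten: this step lies inside that span. Between M06-2X/def2-TZVP and ωB97M-V/def2-TZVP the class's median move is small, +0.3 kcal/mol: on a next step of this class computed alike it is the allowance that counts: 0.6 kcal/mol around the barrier at M06-2X/def2-TZVP with the median added, as in eight of ten or more of these steps. Held against this step: the sum, 37.3 kcal/mol, lies 0.3 kcal/mol from the barrier at ωB97M-V/def2-TZVP, 37.6 kcal/mol: inside the allowance.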